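In the azine `CCOc1cccc[n:7]1`, an ethoxy group stands on the ring carbon bonded to N7, and N7 itself carries no substituent. In `COC(=O)[CH2:2][Br:4]`, C2 is a methylene carbon that holds Br4 on one side and the ester group on the other. The reaction as drawn is `CCOc1cccc[n:7]1.COC(=O)[CH2:2][Br:4]>>CCOc1cccc[n+:7]1[CH2:2]C(=O)OC.[Br-:4]`. As drawn, from left to right, this step is a Menshutkin-type alkylation of an azine at nitrogen by an alkyl halide. N7-C2 forms and C2-Br4 breaks; N7 ends with a formal positive charge in the ring, and Br4 leaves as an anion. Two neutral molecules give two ions.

How high is the barrier of this step, and what does that phrase refer to, when one saddle point can be quoted in several kinds of energy, at several levels and in several media? A fixed convention comes first: barriers are counted from the separated molecules; unless something else is named they are given in electronic energy, in a conductor-like polarizable continuum model of acetonitrile, at ωB97M-V/def2-TZVP//B3LYP-D3(BJ)/ma-def2-SVP (with p functions on hydrogen); the geometries were optimised in that medium too. The step then has a 15.7 kcal/mol barrier in electronic energy above the separated molecules at ωB97M-V/def2-TZVP//B3LYP-D3(BJ)/ma-def2-SVP (with p functions on hydrogen) in a conductor-like polarizable continuum model of acetonitrile.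

What happens when the bare electronic energy gives way to other kinds of energy? Zero-point energy is the vibrational energy that molecules retain even in their lowest vibrational state. With that term, the step has a 16.6 kcal/mol barrier in electronic energy with zero-point energy above the separated molecules at ωB97M-V/def2-TZVP//B3LYP-D3(BJ)/ma-def2-SVP (with p functions on hydrogen) in a conductor-like polarizable continuum model of acetonitrile. Seen as a shift, going from electronic energy to electronic energy with zero-point energy at B3LYP-D3(BJ)/ma-def2-SVP (with p functions on hydrogen) in a conductor-like polarizable continuum model of acetonitrile moves the barrier, counted from the separated molecules, by 0.9 kcal/mol, which counts as about the same. Enthalpy is the next kind, and the step has a 16.8 kcal/mol barrier in enthalpy above the separated molecules at ωB97M-V/def2-TZVP//B3LYP-D3(BJ)/ma-def2-SVP (with p functions on hydrogen) in a conductor-like polarizable continuum model of acetonitrile. Free energy comes after it, with a 28.9 kcal/mol barrier in free energy (harmonic, 1 atm) above the separated molecules at ωB97M-V/def2-TZVP//B3LYP-D3(BJ)/ma-def2-SVP (with p functions on hydrogen) in a conductor-like polarizable continuum model of acetonitrile. Seen again as a shift, going from electronic energy to free energy (harmonic, 1 atm) at B3LYP-D3(BJ)/ma-def2-SVP (with p functions on hydrogen) in a conductor-like polarizable continuum model of acetonitrile raises the barrier, counted from the separated molecules, by 13.2 kcal/mol. A change of standard state gives a 27.1 kcal/mol barrier in free energy (harmonic, 1 M) above the separated molecules at ωB97M-V/def2-TZVP//B3LYP-D3(BJ)/ma-def2-SVP (with p functions on hydrogen) in a conductor-like polarizable continuum model of acetonitrile. The treatment of the low modes is a further choice, and it gives a 30.2 kcal/mol barrier in free energy (low modes after Grimme, 1 atm) above the separated molecules at ωB97M-V/def2-TZVP//B3LYP-D3(BJ)/ma-def2-SVP (with p functions on hydrogen) in a conductor-like polarizable continuum model of acetonitrile. With that treatment, the other standard state gives a 28.3 kcal/mol barrier in free energy (low modes after Grimme, 1 M) above the separated molecules at ωB97M-V/def2-TZVP//B3LYP-D3(BJ)/ma-def2-SVP (with p functions on hydrogen) in a conductor-like polarizable continuum model of acetonitrile.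

The next question is what the level of theory does when the structures stay fixed. On the geometries optimised at B3LYP-D3(BJ)/ma-def2-SVP (with p functions on hydrogen), the saddle point's and those of the minima on both sides, the barrier in electronic energy above the separated molecules in a conductor-like polarizable continuum model of acetonitrile comes to 8.6 kcal/mol at B3LYP-D3(BJ)/ma-def2-SVP (with p functions on hydrogen), 16.2 kcal/mol at M06-2X/def2-TZVP, 12.9 kcal/mol at PBE0-D3(BJ)/def2-TZVP and 15.7 kcal/mol at ωB97M-V/def2-TZVP.

The last choice concerns the surroundings of the molecules. Going from the gas phase to a conductor-like polarizable continuum model of dichloromethane at B3LYP-D3(BJ)/ma-def2-SVP (with p functions on hydrogen), both on the geometries optimised in a conductor-like polarizable continuum model of acetonitrile, in electronic energy, lowers the barrier, counted from the separated molecules, by 6.3 kcal/mol. In the same comparison, going from the gas phase to a conductor-like polarizable continuum model of acetonitrile at B3LYP-D3(BJ)/ma-def2-SVP (with p functions on hydrogen), both on the geometries optimised in a conductor-like polarizable continuum model of acetonitrile, in electronic energy, lowers the barrier, counted from the separated molecules, by 7.1 kcal/mol. The third medium completes the series: going from the gas phase to a conductor-like polarizable continuum model of water at B3LYP-D3(BJ)/ma-def2-SVP (with p functions on hydrogen), both on the geometries optimised in a conductor-like polarizable continuum model of acetonitrile, in electronic energy, lowers the barrier, counted from the separated molecules, by 7.3 kcal/mol.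

Where does the step lead once the saddle point is passed? The step shows a reaction energy of -20.4 kcal/mol in electronic energy between the minima at the two ends of the path at B3LYP-D3(BJ)/ma-def2-SVP (with p functions on hydrogen) in a conductor-like polarizable continuum model of acetonitrile. It has a reaction energy of -16.4 kcal/mol in electronic energy between the minima at the two ends of the path at ωB97M-V/def2-TZVP//B3LYP-D3(BJ)/ma-def2-SVP (with p functions on hydrogen) in a conductor-like polarizable continuum model of acetonitrile.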